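In `CC(C)C[C@@:4]1(C)[CH:2]=[CH:3][O:1]1>>CC(C)C/[C:4](C)=[CH:2]/[CH:3]=[O:1]`, the left-hand structure carries its substituents on a single atom: C4 bears a methyl group and an isobutyl group, and its two remaining bonds go to O1 and C2. C2 and C3 each hold one hydrogen and share a double bond, and C3 is also bonded to O1. O1, C3, C2 and C4 therefore make a four-membered ring with one oxygen in it. The methyl and isobutyl groups lie outside this ring, and neither of them holds a bond that changes. C4 has four different groups around it and is a stereocentre as drawn.

The right-hand structure has no ring. O1 is bonded to C3 alone, and C3 keeps its hydrogen, so that end of the molecule is an aldehyde group. C2 links the aldehyde carbon to C4, and C4 has three neighbours: the methyl group, the isobutyl group and C2. It is no longer a stereocentre. The structure is drawn as one double-bond isomer, with C3 and the isobutyl group on opposite sides of C2-C4.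

Reading across the arrow gives the bond changes. O1-C4 breaks, and it is the one bond that does. O1-C3 rises to a double bond, C2-C4 rises to a double bond, and C3-C2 drops to a single bond. No new pair of atoms becomes bonded, and each hydrogen stays on its carbon. The four ring atoms thus end as an open chain, O1, C3, C2, C4, with a double bond at each end and a single bond in the middle. Two curved arrows turn the left structure into the right one: one carries the electron pair of O1-C4 into C2-C4, and the other carries the double-bond pair of C3-C2 into O1-C3. Neither structure bears a formal charge.

What remains is the height of the saddle point between the ring and the chain. Each number in a solvent rests on single points at the gas-phase geometries, in electronic energy at B3LYP-D3(BJ)/def2-SVP, and is set against the gas phase; the barrier is counted from the minimum at the reactant end of the path; up to 0.5 kcal/mol counts as about the same. In the calculation, the ring opening has a barrier of 21.7 kcal/mol in the gas phase. In acetonitrile the conductor-like model lowers the barrier by 2.2 kcal/mol and SMD lowers it by 2.0 kcal/mol. In toluene the conductor-like model lowers the barrier by 1.1 kcal/mol and SMD lowers it by 0.9 kcal/mol. In the conductor-like model the barrier comes out 1.1 kcal/mol lower in acetonitrile than in toluene. Charges are IAO charges. The labelled atoms are O1, C2, C3 and C4, the four ring atoms of the drawn reactant, and the bonds that change at them are O1-C4, O1-C3, C2-C4 and C3-C2. At the transition state the labelled atoms bear 0.26 e more charge, signs aside, than at the reactant end of the path. Of every 100 steps computed alike whose labelled atoms bear over 0.10 e more charge, signs aside, at the transition state, acetonitrile in the conductor-like model lowers the barrier in 64, leaves it about the same in 21 and raises it in 15: this step is one of the 64 with the lower barrier; in SMD acetonitrile lowers this step's barrier.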